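`c1c(cc2c([nH]c3c2[C@@H]2c4c(ccc(OC[CH:3]=[CH2:5])[c:2]4)[C@@]2(CC3)O)c1)OC`

A: On the benzene ring, C2 carries the unpaired electron. The ring carbon next to it bears an oxygen, and that oxygen holds a methylene group, then C3, which is double-bonded to the terminal C5. The other neighbour of C2 is a ring-fusion carbon. The step as drawn: `c1c(cc2c([nH]c3c2[C@@H]2c4c(ccc(OC[CH:3]=[CH2:5])[c:2]4)[C@@]2(CC3)O)c1)OC>>O[C@@]12c3ccc4[c:2]([CH2:5][CH:3]CO4)c3[C@H]2c2c3c(ccc(c3)OC)[nH]c2CC1`

B: Which carbon of the double bond bonds to C2, and what sits on each?

A: C5 is the partner, a terminal methylene with two hydrogens. C3 bears one hydrogen and the methylene group attached to the oxygen.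

B: What changes between the two sides?

A: C5-C2 forms. C5-C3 drops to a single bond. No bond breaks as drawn, and in the product C3 carries the unpaired electron. This is a six-membered ring closure by an aryl radical on an allyl group.

B: How far apart are C5 and C2 at the transition state, and how long is C5-C3 there?

A: The optimised structure shows C5-C2 measuring 2.31 Å in the transition state, beside C5-C3 measuring 1.35 Å in the transition structure.

B: And on the two sides of it?

A: The reactant has a C5-C3 distance of 1.32 Å at the start of the path. The product has C5-C3 measuring 1.48 Å in the path's last minimum, with C5-C2 of length 1.51 Å in the path's last minimum.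

B: How high does the barrier lie, and where does the step finish?

A: For the energies, gas-phase free energy (Grimme's treatment of low modes, at 298 K and 1 atm) is meant, measured from the path's first minimum. Both energies and geometries were computed with OrbMol v2, a neural network potential. The computation returns a 6.8 kcal/mol barrier. The step comes out with a reaction energy that comes to -37.2 kcal/mol from start to end of the path. The path began from a single starting conformer. The potential aims to copy ωB97M-V/def2-TZVPD.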